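The groups at the reacting atoms can be read off the drawn step `[H]/[N:1]=[CH:9]\NC.C[C:3]1([NH2:7])C[CH2:4]1>>[H]/[N:7]=[C:3](\C)C[CH2:4][CH:9](NC)[NH2:1]`. The steps of its class are taken from two public data sets and computed anew: those in which the same pattern of bonds between the same elements forms, breaks and changes in order. The partner `[H]/[N:1]=[CH:9]\NC` is a formamidine: C9 carries one hydrogen, a methylamino group and a double bond to N1, and N1 carries one hydrogen. The partner `C[C:3]1([NH2:7])C[CH2:4]1` is a cyclopropane with three ring carbons: C3, C4 and one further methylene carbon. C3 carries a methyl group and an amino group; the nitrogen of that amino group is N7, and H7 is one of its two hydrogens. C4 is a ring methylene carbon bonded to C3. Neither molecule carries a formal charge. In this step the ring bond C3-C4 breaks, and C4-C9 forms, joining the methylene carbon C4 to the formamidine carbon. In the same step N7-H7 breaks and H7-N1 forms, so that H7 changes its nitrogen. C3-N7 rises to a double bond, and C9-N1 drops to a single bond. At the saddle point the reacting atoms C3, C4, C9, N1, H7 and N7 form a ring of six atoms. The product is an open chain in which the third ring carbon remains bonded to both C3 and C4. C3 now bears the methyl group and a double bond to N7, which keeps one hydrogen. C9 bears its hydrogen, the methylamino group, C4 and N1, which holds two hydrogens as a new amino group. Counted from the separated molecules: electronic energies, gas phase, geometries from B3LYP-D3(BJ)/def2-SVP throughout. The barrier of this step: 53.9 kcal/mol at M06-2X/def2-TZVP; 52.2 kcal/mol at ωB97M-V/def2-TZVP; the move, -1.7 kcal/mol. Among the 88 steps of its class computed alike the median move is +1.9 kcal/mol; between +0.4 kcal/mol and +2.6 kcal/mol lie eight of ten: this step lies under the lower end of that span. A next step of this class computed alike: its barrier at M06-2X/def2-TZVP plus the class's median, give or take 1.5 kcal/mol, is what to expect at ωB97M-V/def2-TZVP: it held in eight of ten or more of these steps. On this step itself 53.9 kcal/mol with the median added gives 55.8 kcal/mol, 3.6 kcal/mol from the 52.2 kcal/mol at ωB97M-V/def2-TZVP: outside that allowance; with nothing added the two barriers lie 1.7 kcal/mol apart; this step is itself among the 88 steps counted.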